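Take the drawing first: `c1ccc([CH:8]=[N+:9]=[N-:6])cc1.CC[C:2]#[CH:7]>>CC[C:2]1=[CH:7][N:6]=[N:9][C@H:8]1c1ccccc1`. On the left stands a chain of three atoms, C8, N9 and N6. C8 carries a phenyl ring and one hydrogen, N9 carries the formal plus charge, and N6 at the open end carries the formal minus charge and nothing else. The other molecule is a short alkyne. C7 is its end carbon and carries a hydrogen; C2 is the inner carbon and carries an ethyl group. So the two carbons that carry groups, C8 and C2, end up bonded to each other in the product as drawn, and the bare nitrogen N6 ends up on C7.

The step drawn here, read from left to right, is a 1,3-dipolar cycloaddition of a diazo compound to an alkyne.

Two bonds form, C8-C2 and N6-C7, and these close a ring of five atoms in the product. C8-N9 is double on the left and single on the right, and C2-C7 is triple on the left and double on the right. In the product both formal charges are gone, C8 is a ring carbon that keeps its phenyl ring and hydrogen, and C2 keeps its ethyl group and C7 its hydrogen.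

What the drawing leaves open is how high the barrier is and where on the path the transition state stands. For the numbers that come, unless something else is named, an energy here is an electronic energy at B3LYP-D3(BJ)/def2-SVP in the gas phase and a barrier is counted from the complex of the two partners. The charges are IAO charges and the bond orders are of Wiberg's kind, in the IAO basis.

Where does the transition state lie on the path? 33% of the stretch of the path in which the bonds change lies before the transition state. The atoms to look at there are C8 and C2 on one side and N6 and C7 on the other. The point at 33% of the stretch of the path in which the bonds change has an electronic energy at B3LYP-D3(BJ)/def2-SVP in the gas phase of 19.7 kcal/mol above the complex of the two partners, with 2.27 Å for C8-C2 (bond order 0.29), 2.24 Å for N6-C7 (0.29).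

How high is the barrier? The calculation gives a barrier that comes to 19.7 kcal/mol above the complex of the two partners, in electronic energy at B3LYP-D3(BJ)/def2-SVP in the gas phase. Right beside it stands a barrier that comes to 22.1 kcal/mol above the complex of the two partners, in electronic energy at ωB97M-V/def2-TZVP//B3LYP-D3(BJ)/def2-SVP in the gas phase.

Is this transition state early or late? At the transition state the two forming bonds stand, on average, at 28% of their change in bond order; under 40% counts as early and over 60% as late, so it is early; the per cent of the stretch measures something else, the place on the way. The path has a single stage.

Then look again at C8-C2 and N6-C7, the two bonds that form. The point at 96% of the stretch of the path in which the bonds change has an electronic energy at B3LYP-D3(BJ)/def2-SVP in the gas phase of 30.9 kcal/mol below the complex of the two partners, with 1.59 Å for C8-C2 (bond order 0.95), 1.58 Å for N6-C7 (0.99). The path goes on beyond the point at 96% of that stretch: the energy there is still 12.4 kcal/mol above the minimum at the product end of the path. The step has a -43.3 kcal/mol reaction energy between the minima at the two ends of the path, in electronic energy at B3LYP-D3(BJ)/def2-SVP in the gas phase.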